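Let us begin at the reactant end of the path, with the two molecules drawn on the board and each of them whole: nitrous oxide, `[N-:7]=[N+:1]=[O:6]`, and the alkene `CC(C)/[CH:8]=[CH:2]/C`. In nitrous oxide, N7 is the terminal nitrogen and carries the formal negative charge, N1 is the central nitrogen and carries the formal positive charge, and O6 is the oxygen at the other terminus. In the alkene, C2 and C8 share the double bond; C8 bears the isopropyl group and C2 bears the methyl group. Each of these two carbons also bears one hydrogen. We write the whole step across the board: `[N-:7]=[N+:1]=[O:6].CC(C)/[CH:8]=[CH:2]/C>>CC(C)[C@H:8]1[N:7]=[N:1][O:6][C@@H:2]1C`.

As drawn, from left to right, this step is a 1,3-dipolar cycloaddition of nitrous oxide to an alkene.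

Now we read the right-hand side atom by atom. The product holds a ring of five atoms, running C8, N7, N1, O6, C2 and back to C8. Two bonds form to close that ring: O6-C2 and N7-C8. C2-C8 drops to a single bond, and O6-N1 drops to a single bond. N7-N1 is drawn double on both sides of the arrow. The two formal charges of nitrous oxide are gone on the right, and the two ring carbons are drawn as stereocentres, with the isopropyl group on C8 and the methyl group on C2.

To walk the path we need energies and bond orders. Here the level is B3LYP-D3(BJ)/def2-SVP in the gas phase, energies are told in electronic energy and a barrier is measured from the complex of the two partners, save where something else is named, and by bond order is meant the Wiberg bond order in the IAO basis.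

We keep our eyes on the two pairs of atoms that have to meet, O6 with C2 and N7 with C8. 3% of the way along the stretch of the path in which the bonds change, the electronic energy at B3LYP-D3(BJ)/def2-SVP in the gas phase lies 15.9 kcal/mol above the complex of the two partners; O6-C2 measures 2.47 Å (bond order 0.05), N7-C8 measures 2.45 Å (0.06).

How high is the barrier on this path?

The calculation gives a 27.4 kcal/mol barrier at B3LYP-D3(BJ)/def2-SVP in the gas phase, in electronic energy, above the complex of the two partners. Beside it we write a 31.7 kcal/mol barrier at ωB97M-V/def2-TZVP//B3LYP-D3(BJ)/def2-SVP in the gas phase, in electronic energy, above the complex of the two partners.

Where on the path does the transition state lie?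

The transition state lies at 44% of the stretch of the path in which the bonds change.

And how far have the two forming bonds come there, taken as a pair?

At the transition state the two forming bonds stand, on average, at 39% of their change in bond order; under 40% counts as early and over 60% as late, so it is early; the per cent of the stretch measures something else, the place on the way. The path has a single stage.

We look again at O6-C2 and N7-C8. 99% of the way along the stretch of the path in which the bonds change, the electronic energy at B3LYP-D3(BJ)/def2-SVP in the gas phase lies 1.7 kcal/mol below the complex of the two partners; O6-C2 measures 1.54 Å (bond order 0.86), N7-C8 measures 1.54 Å (0.93).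

From the point at 99% of that stretch the energy has 4.3 kcal/mol yet to fall to the minimum at the product end of the path. The step as a whole carries a reaction energy of -6.0 kcal/mol at B3LYP-D3(BJ)/def2-SVP in the gas phase, in electronic energy, between the minima at the two ends of the path.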